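`CCC[C@H:2]1[CH2:1][C:9](=O)[O:3]1>>CCC[CH:2]=[CH2:1].O=[C:9]=[O:3]`

`N#CC[C@H:2]1[CH2:1][C:9](=O)[O:3]1>>N#CC[CH:2]=[CH2:1].O=[C:9]=[O:3]`

Read from left to right, both reactions drawn here are of one class: each is a loss of carbon dioxide from a beta-lactone ([2+2] cycloreversion to an alkene).

One group is swapped between the two structures: the propyl member has a propyl chain on C2, and the cyanomethyl member has a cyanomethyl group on the same carbon, a methylene bearing a cyano group. Everything else is drawn alike. Each reactant is a beta-lactone, a four-membered ring of three carbons and one oxygen with a carbonyl group on it. Going round the ring, C2 is bonded to C1, C1 to the carbonyl carbon C9, C9 to the ring oxygen O3, and O3 back to C2. In both members C1-C9 and C2-O3 break. C1-C2 rises to a double bond, and O3-C9 rises to a double bond. The changed group sits directly on C2, a reacting atom at one end of the breaking bond C2-O3. The products are carbon dioxide, built from C9 and its two oxygens, and an alkene that carries the propyl chain or the cyanomethyl group on C2.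

A gap is called only where it is larger than 1.0 kcal/mol; the two barriers have one kind of zero: the reactant at its lowest located minimum; the energies at both levels rest on the geometries optimised at B3LYP-D3(BJ)/def2-SVP; the numbers compared are electronic energies in the gas phase.

For the propyl member the barrier at B3LYP/def2-SVP is 36.8 kcal/mol, for the cyanomethyl member it is 41.2 kcal/mol: the two lie 4.4 kcal/mol apart, and the propyl member has the lower barrier.

At B3LYP-D3(BJ)/def2-SVP the barrier is 36.0 kcal/mol for the propyl member and 40.7 kcal/mol for the cyanomethyl member: the propyl member has the lower one, by 4.7 kcal/mol.

The propyl member's barrier moves by -0.8 kcal/mol from B3LYP/def2-SVP to B3LYP-D3(BJ)/def2-SVP, the cyanomethyl member's by -0.5 kcal/mol; the gap between the two, counted as the cyanomethyl member's barrier less the propyl member's, changes from +4.4 kcal/mol to +4.7 kcal/mol, by 0.3 kcal/mol.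

For the 196 pairs counted in this class, which 106 reactions make up, 0.7 kcal/mol is the median size of a barrier's move and 0.2 kcal/mol that of a gap's; eight of ten gaps move by 0.4 kcal/mol or less; the order that is called at B3LYP/def2-SVP, in 147 pairs, stands at B3LYP-D3(BJ)/def2-SVP in 144, is turned round in none and is too close to call in 3; this pair is among those counted.

With a further pair of the class in view, the gap at B3LYP-D3(BJ)/def2-SVP is usually found within 0.4 kcal/mol of the gap at B3LYP/def2-SVP; against a gap's 0.2 kcal/mol, a barrier's own median move is 0.7 kcal/mol: twice as much or more; what is counted is how the change of level carries through a pair, not the error of either level.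

For this pair the gap's move is 0.3 kcal/mol: within the 0.4 kcal/mol of eight in ten; the order of the two holds, with the propyl member the lower at B3LYP/def2-SVP as at B3LYP-D3(BJ)/def2-SVP.

How often such an estimate holds was counted on some computed cases of the class; for further cases it may hold less often.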